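Start with what hangs on the reacting atoms in `C[C@@H:4]([O:8][CH:6]=[CH2:2])[CH:1]=[CH2:9]`. C4 carries a methyl group, the ether oxygen O8 and the vinyl group made of C1 and C9. On the other side of O8 sits a second vinyl group, C6 and C2. Both outer ends, C2 and C9, are plain methylene carbons with nothing else attached. Count along the chain from C2 through C6, O8, C4 and C1 to C9 and you pass six atoms, so bringing the two ends into contact closes a ring of six reacting atoms, and the calculation finds it in a chair shape.

The product `C/[CH:4]=[CH:1]/[CH2:9][CH2:2][CH:6]=[O:8]` tells what has to happen. C2-C9 forms as a new carbon-carbon bond. O8-C4 breaks. C6-O8 rises to a double bond, which makes the aldehyde, and C4-C1 rises to a double bond, which makes the internal alkene next to the methyl group. C2-C6 drops to a single bond, and C1-C9 drops to a single bond.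

How high is the climb to that six-membered saddle point? And which number is meant when somebody says "the barrier"? A convention is needed here: the level is ωB97M-V/def2-TZVP//B3LYP-D3(BJ)/def2-SVP in the gas phase and the energies are given in electronic energy, unless something else is named; a barrier is counted from the reactant at its lowest located minimum. On that footing the calculation gives a 31.1 kcal/mol barrier in electronic energy above the reactant at its lowest located minimum at ωB97M-V/def2-TZVP//B3LYP-D3(BJ)/def2-SVP in the gas phase.

What happens to this number as the corrections are put on one by one? According to the calculation, going from electronic energy to electronic energy with zero-point energy lowers the barrier, counted from the reactant at its lowest located minimum, by 1.4 kcal/mol. For the next kind, going from electronic energy to enthalpy lowers the barrier, counted from the reactant at its lowest located minimum, by 1.7 kcal/mol. With the free energy, going from electronic energy to free energy (harmonic, 1 atm) moves the barrier, counted from the reactant at its lowest located minimum, by 0.7 kcal/mol, which counts as about the same. What do the handling of the softest vibrations and the standard state do to it? The standard state for dissolved species is an agreed reference concentration at which every species is counted, where a gas is counted at a reference pressure. With both choices made that way, the calculation gives a 30.3 kcal/mol barrier in free energy (low modes after Grimme, 1 M) above the reactant at its lowest located minimum at ωB97M-V/def2-TZVP//B3LYP-D3(BJ)/def2-SVP in the gas phase.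

Now keep the geometry as it is and change only the method used for the energy. What does each one return? In the calculation, the same saddle point gives a barrier in electronic energy above the reactant at its lowest located minimum in the gas phase of 25.7 kcal/mol at B3LYP-D3(BJ)/def2-SVP, 26.8 kcal/mol at PBE0-D3(BJ)/def2-TZVP, 32.5 kcal/mol at ωB97X-D/def2-SVP and 31.1 kcal/mol at ωB97M-V/def2-TZVP. According to the calculation, going from B3LYP-D3(BJ)/def2-SVP to PBE0-D3(BJ)/def2-TZVP//B3LYP-D3(BJ)/def2-SVP, in electronic energy in the gas phase, raises the barrier by 1.1 kcal/mol. For the other one the calculation says that going from B3LYP-D3(BJ)/def2-SVP to ωB97X-D/def2-SVP//B3LYP-D3(BJ)/def2-SVP, in electronic energy in the gas phase, raises the barrier by 6.8 kcal/mol.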